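The question is how high the barrier of the step `[H]/N=[C:3](/C)[CH2:4][CH:7](N)[NH2:1]>>N[CH:7]=[CH2:4].[H]/N=[C:3](/C)[NH2:1]` stands and what its transition state looks like.

The forecaster could see the structures and the list of bonds that change, and it could see no number of the calculation. Start from the drawing. In the reactant `[H]/N=[C:3](/C)[CH2:4][CH:7](N)[NH2:1]`, C7 carries two amino groups, one of them with the nitrogen N1, and a bond to the methylene carbon C4. C4 is joined in turn to C3, which bears a methyl group and a double bond to a nitrogen with one hydrogen. One bond forms and two break, and the fourth changing bond is C7-C4. The new bond C3-N1 forms, C4-C3 breaks, C7-N1 breaks, and C7-C4 rises to a double bond. N1 is bonded to C7 in the reactant and to C3 in the product, so N1 changes its carbon. The reacting atoms N1, C7, C4 and C3 form a ring of four atoms. The fragments that leave this ring are `[CH2:4]=[CH:7]N`, with its double bond between C7 and C4, and `[H]/N=[C:3](/C)[NH2:1]`, in which N1 now sits on C3 beside the nitrogen that C3 already had. The second amino group stays on C7.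

The forecaster reasoned that a shift through so small a ring would be thermally difficult. It reasoned that C3 would act as an electrophilic site for N1, with the imine nitrogen taking up negative charge as C3 became tetrahedral. It argued that the second amino group on C7 should push its lone pair into C7 as N1 left. It reasoned that the loss of N1 from C7 would resemble the loss of an amine from a carbon with two amino groups. The forecaster inferred that carbanion character on C4 would pair with an iminium-like carbon at C7 to build the double bond. The forecaster pictured a strongly polarized transition state and expected that polarization to lower the barrier. It judged that the small ring and the strong carbon-carbon bond would still exact a price. The forecaster reasoned that C3-N1 would be partly made and C4-C3 stretched because a full carbon-carbon single bond had to break while a carbon-nitrogen bond grew at an unsaturated carbon. It concluded that the transition state should be central.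

How high is the climb? What follows is electronic energy at ωB97M-V/def2-TZVP on geometries from B3LYP-D3(BJ)/def2-SVP in the gas phase wherever nothing else is named, with each barrier counted from the minimum at the reactant end of the path. For this step, with the saddle point and the minima on both sides kept as optimised at B3LYP-D3(BJ)/def2-SVP, the barrier in electronic energy above the minimum at the reactant end of the path in the gas phase comes to 63.8 kcal/mol at B3LYP-D3(BJ)/def2-SVP, 68.5 kcal/mol at M06-2X/def2-TZVP and 68.2 kcal/mol at ωB97M-V/def2-TZVP. The blind forecast of 45.0 kcal/mol for the barrier in electronic energy above the minimum at the reactant end of the path at ωB97M-V/def2-TZVP//B3LYP-D3(BJ)/def2-SVP in the gas phase came out 23.2 kcal/mol too low. The calculation adds a reaction energy of 6.9 kcal/mol in electronic energy between the minima at the two ends of the path at ωB97M-V/def2-TZVP//B3LYP-D3(BJ)/def2-SVP in the gas phase.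

What does the saddle point look like? The structure has a single imaginary frequency of 497i cm-1. C7-N1 makes up 63% of the stretching of the three forming and breaking bonds in the imaginary mode, C3-N1 makes up 22% of the stretching of the three forming and breaking bonds in the imaginary mode and C4-C3 makes up 15% of the stretching of the three forming and breaking bonds in the imaginary mode. For the bond that forms, the optimised structures have C3-N1 measuring 1.40 Å at the product end of the path and C3-N1 measuring 1.61 Å at the transition state. The forecast of 1.95 Å for C3-N1 came out 0.34 Å too long. For the carbon-carbon bond that breaks, the path runs from C4-C3 measuring 1.52 Å at the reactant end of the path to C4-C3 measuring 1.67 Å at the transition state. The forecast of 2.05 Å for C4-C3 came out 0.38 Å too long. The other breaking bond appears with C7-N1 measuring 1.46 Å at the reactant end of the path and C7-N1 measuring 2.04 Å at the transition state.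

Charges are IAO charges and bond orders are Wiberg bond orders in the IAO basis, at B3LYP-D3(BJ)/def2-SVP. How far has each bond come? The saddle point carries a bond order of 0.75 for C3-N1 at the transition state, a bond order of 0.77 for C4-C3 and a bond order of 0.41 for C7-N1. The fourth changing bond has a bond order of 1.09 for C7-C4. In terms of progress, C3-N1 has covered 67% of the way to its product bond order, C4-C3 has covered 23% of the way to its product bond order and C7-N1 has covered 59% of the way to its product bond order. At the transition state, C3-N1 is further along than C4-C3, and C7-N1 is further along than C4-C3 at the transition state. Along the path C3-N1 changes before C4-C3, and along the path C7-N1 changes before C4-C3. The path runs in one stage. On average the three forming and breaking bonds stand at 50% of their change in bond order at the transition state. The blind forecast that the transition state would be central holds: the saddle point is central.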